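Look first at what is drawn. In the hydrogen member the reactant is `[H]/N=[C:6](/C)[C:1](=C)/[C:3](C)=[N:9]/[H]`. C1 carries a methylene group and two neighbours, C6 and C3. C6 bears a methyl group and an imino nitrogen. C3 bears a methyl group and is doubly bonded to N9. The product is `[H]/N=[C:6](/C)[NH:9][C:3](C)=[C:1]=C`. Which bonds change? C6-N9 forms and C1-C6 breaks, while C3-N9 drops to a single bond and C1-C3 rises to a double bond. The four reacting atoms C1, C3, N9 and C6 make a ring of four at the transition state.

Now the one change. In the amino member, `[H]/N=[C:6](/C)[C:1](=C)/[C:3](C)=[N:9]/N`, an amino group stands on N9 where the hydrogen stood, and the product is `[H]/N=[C:6](/C)[N:9](N)[C:3](C)=[C:1]=C`. Where does that group sit? On N9 itself, the atom that receives the new bond to C6.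

What would you expect from the structures alone? A forecaster reasoned that the step hangs on how readily the lone pair on N9 can be given to C6. It argued that the lone pair of the amino group would push the donor pair on N9 up in energy. It also thought that the amino nitrogen could share the positive character developing on N9. The forecaster judged that the hydrogen would offer neither kind of help. The amino member was therefore expected to have the lower barrier, by a moderate margin.

Before any energy, the conventions: the level is B3LYP-D3/TZVP in the gas phase and the energies are given in electronic energy, unless something else is named; a barrier is counted from the reactant as the data set optimised it on its own. The energies are the RGD1 data set's own, at B3LYP-D3/TZVP; the set assigned each saddle point to its reaction with a trained classifier and reports no path followed from any of them at a DFT level; bond orders and charges are ours, at B3LYP-D3(BJ)/def2-SVP on the data set's geometries.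

On the two barriers: the blind forecast that the amino member would have the lower barrier does not hold: the barrier in electronic energy at B3LYP-D3/TZVP in the gas phase (above the reactant as the data set optimised it on its own) for the hydrogen member, 60.6 kcal/mol, is lower than that for the amino member, 62.5 kcal/mol. From one member to the other, the barrier in electronic energy at B3LYP-D3/TZVP in the gas phase (above the reactant as the data set optimised it on its own) of the amino member lies 1.9 kcal/mol above that of the hydrogen member. On the size of the gap: the blind forecast of 3.0 kcal/mol for the gap by which the amino member would lie below the other, both barriers taken in electronic energy at B3LYP-D3/TZVP in the gas phase (above the reactant as the data set optimised it on its own), came out 4.9 kcal/mol too large.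

Now set the two transition states side by side. You need one definition here: bond orders are Wiberg bond orders in the IAO basis, at B3LYP-D3(BJ)/def2-SVP on the data set's geometries. The amino group stands on N9. The bond to ask about next is C6-N9. For the one member, at the transition state of the hydrogen member, C6-N9 is further along than C1-C6. For the other, at the transition state of the amino member, C6-N9 is further along than C1-C6. The calculation finds that the two members are about the same in the C6-N9 distance, the mean share of their change in bond order that the two forming and breaking bonds have made and the synchronicity, all at the transition state. What about the breaking bond? The calculation finds that C1-C6 at the transition state of the hydrogen member, 1.89 Å, is shorter than that bond at the transition state of the amino member, 1.94 Å. And the two product sides? There the calculation finds that the reaction energy in electronic energy at B3LYP-D3/TZVP in the gas phase (between the molecules of the two sides, each as the data set optimised it on its own) for the hydrogen member, 10.3 kcal/mol, is lower than that for the amino member, 21.5 kcal/mol.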